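At the reactant end of the path, before any bond has started to change, one molecule stands there, and two stand at the other end. The step as drawn runs `COc1ccccc1[C@:5]1(C)[CH2:6][C:9](=O)[O:2]1>>COc1ccccc1[C:5](C)=[O:2].O=[C:9]=[CH2:6]`.

The step drawn here, read from left to right, is a [2+2] cycloreversion of a beta-lactone to a ketene and a carbonyl compound.

What is the reactant? The molecule `COc1ccccc1[C@:5]1(C)[CH2:6][C:9](=O)[O:2]1` is the beta-lactone. Its core is a four-membered ring of three carbons and one oxygen. Going round that ring, O2 is bonded to C5, C5 to C6, C6 to C9, and C9 to O2. Outside the ring, C9 carries a doubly bonded oxygen, which makes C9 the carbonyl carbon of the lactone and O2 its ring oxygen.

What sits on the reacting atoms? C5 is the fully substituted carbon of the ring. Besides O2 and C6 it bears a methyl group and a benzene ring, and it is drawn as a stereocentre. That benzene ring has a methoxy group on the ring carbon next to the one joined to C5. C6 is a methylene group, with two hydrogens and no other substituent. C9 bears nothing beyond its carbonyl oxygen, and O2 has no partners besides C5 and C9.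

Which bonds change? All four bonds of the ring take part. Two bonds break: C6-C5 and O2-C9. C6-C9 rises to a double bond. C5-O2 rises to a double bond as well. No atoms that were apart in the reactant become bonded.

What leaves at the product end? C5 and O2 stay joined as the carbonyl group of the ketone `COc1ccccc1[C:5](C)=[O:2]`, and C5 keeps its methyl group and its methoxy-bearing benzene ring there. C5 is no stereocentre in that ketone. C6 and C9 stay joined in the ketene `[CH2:6]=[C:9]=O`, where C6 is the methylene end and C9 stands between C6 and the oxygen it has carried all along.

A bond's progress is the share made of its change in Wiberg bond order from end to end of the path; the energies, electronic, in the gas phase, at B3LYP-D3(BJ)/def2-SVP, count from the minimum at the reactant end of the path. 48.7 kcal/mol up to the saddle point, +22.2 kcal/mol from end to end of the path. At the saddle point C6-C5 measures 2.41 Å (bond order 0.30) and O2-C9 measures 1.57 Å (bond order 0.66).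

On the mean the two breaking bonds have come 53% of their way at the saddle point; the 143 steps of its class computed alike show a median of 62%, eight of ten between 55% and 68%: this step lies under the lower end of that span. Cut in two at their median reaction energy, +25.4 kcal/mol, these steps part so: the less uphill half has its saddle points at a median of 57%, the other half at 65%: in this class the bonds have come less far at the saddle points of the less uphill steps; this step is of the less uphill half. Taken class by class, 87 classes computed alike: the classes' saddle points lie at a median of 27% in the third with the most downhill median reaction energies (-107.9 kcal/mol to -31.5 kcal/mol), 39% in the middle third, 51% in the third at the uphill end (-9.5 kcal/mol to +39.7 kcal/mol); this step's class, at +25.4 kcal/mol, belongs to the last third; for related steps textbooks know this direction, the more downhill the earlier the saddle point, as the Hammond postulate. Eight of ten or more of the steps of this step's class keep within 7 points of its median; allow for as much on a next step of the class; less far the less uphill that next step is.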